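The bonds at stake in `COC(=O)C[N+:1](=[CH2:4])[O-:5].COC[N:8]=[CH2:7]>>COC[N:8]1[O:5][N:1](CC(=O)OC)[CH2:4][CH2:7]1` are C4-C7 and O5-N8, which form, while C4-N1 drops to a single bond and so does C7-N8. As drawn, from left to right, this step is a 1,3-dipolar cycloaddition of a nitrone to an imine. This way round is one of two ways in which these two partners could add; calculation alone does not settle which way such partners take in an experiment. The nitrone is `COC(=O)C[N+:1](=[CH2:4])[O-:5]`. Its N1 carries the positive formal charge and O5, bound to N1, the negative one. Besides O5 and the methylene carbon C4, N1 bears a methylene group that leads to a methyl ester. The imine is `COC[N:8]=[CH2:7]`. Its C7 is a bare methylene end, bound to nothing but hydrogen and N8, and N8 bears a methoxymethyl group. The product is `COC[N:8]1[CH2:7][CH2:4][N:1](CC(=O)OC)[O:5]1`, a five-membered ring of two nitrogens, one oxygen and two carbons. In it O5 bears N1 and N8, C4 and C7 are now ring methylene groups, and N1 carries no formal charge. Both barriers are electronic energies in the gas phase, counted from the separated molecules, on geometries from B3LYP-D3(BJ)/def2-SVP. The barrier of this step: 11.9 kcal/mol at B3LYP-D3(BJ)/def2-SVP; 18.8 kcal/mol at ωB97M-V/def2-TZVP; the move, +6.9 kcal/mol. Computed alike, 65 steps of its class show a median move of +3.3 kcal/mol; between +2.1 kcal/mol and +4.5 kcal/mol fall eight of ten moves: this step lies over the upper end of that span. The class's median added to the barrier at B3LYP-D3(BJ)/def2-SVP estimates the barrier at ωB97M-V/def2-TZVP for a next step computed alike, 1.2 kcal/mol being the allowance: no fewer than eight of ten counted steps lay within the allowance. With nothing added this step's barriers at B3LYP-D3(BJ)/def2-SVP and at ωB97M-V/def2-TZVP lie 6.9 kcal/mol apart; after the median is added the sum, 15.2 kcal/mol, stands 3.6 kcal/mol away, outside the allowance. This step is not among the 65 steps counted.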